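A: Here is the step: `O=[C:8]1[CH2:7][C@:6](c2ccccc2)(c2cccnc2)[O:9]1>>O=[C:8]=[O:9].c1ccc([C:6](c2cccnc2)=[CH2:7])cc1`. The bonds to name are these: C7-C8 breaks and C6-O9 breaks. C7-C6 rises to a double bond, and O9-C8 rises to a double bond.

B: What does the reactant look like as drawn?

A: It has a ring of four atoms, C6, C7, C8 and O9. C8 carries a carbonyl oxygen, C7 is a methylene carbon, and C6 bears a phenyl group and a pyridyl group.

B: And the right-hand side?

A: Carbon dioxide, built from C8, O9 and the carbonyl oxygen, and an alkene in which C6 bears both ring substituents and is joined to C7. As drawn, from left to right, this step is a loss of carbon dioxide from a beta-lactone ([2+2] cycloreversion to an alkene).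

B: Where do the geometries come from?

A: The saddle point and the minima on both sides were optimised at B3LYP-D3(BJ)/def2-SVP, and every other level is a single point on those structures. What follows is electronic energy at B3LYP-D3(BJ)/def2-SVP in the gas phase wherever nothing else is named, with each barrier counted from the reactant at its lowest located minimum.

B: What does each single point do to the barrier of this one step? And how high is the barrier at each level?

A: We take the names in turn, opening with the two that share the family name of the geometry's own level. Set against B3LYP-D3(BJ)/def2-SVP, B3LYP/6-31G(d)//B3LYP-D3(BJ)/def2-SVP moves the barrier, counted from the reactant at its lowest located minimum, by 0.0 kcal/mol, which counts as about the same, both in electronic energy in the gas phase. With the second of these, set against B3LYP-D3(BJ)/def2-SVP, B3LYP-D3(BJ)/def2-TZVP//B3LYP-D3(BJ)/def2-SVP lowers the barrier, counted from the reactant at its lowest located minimum, by 3.9 kcal/mol, both in electronic energy in the gas phase.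

B: Now the two remaining names.

A: For the first of them, set against B3LYP-D3(BJ)/def2-SVP, M06-2X/6-311+G(d,p)//B3LYP-D3(BJ)/def2-SVP raises the barrier, counted from the reactant at its lowest located minimum, by 7.0 kcal/mol, both in electronic energy in the gas phase. For the other, set against B3LYP-D3(BJ)/def2-SVP, ωB97X-D/6-311+G(d,p)//B3LYP-D3(BJ)/def2-SVP raises the barrier, counted from the reactant at its lowest located minimum, by 5.2 kcal/mol, both in electronic energy in the gas phase.

B: What are the barriers themselves, in that same order, with the geometry's own level at the head?

A: Keeping the structures of the saddle point and of the minima on both sides as B3LYP-D3(BJ)/def2-SVP gave them, the barrier in electronic energy above the reactant at its lowest located minimum in the gas phase is 27.5 kcal/mol at B3LYP-D3(BJ)/def2-SVP, 27.6 kcal/mol at B3LYP/6-31G(d), 23.7 kcal/mol at B3LYP-D3(BJ)/def2-TZVP, 34.6 kcal/mol at M06-2X/6-311+G(d,p) and 32.7 kcal/mol at ωB97X-D/6-311+G(d,p).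

B: Now the two sides of the reaction, each molecule on its own. What comes out at the geometry's own level?

A: The calculation has a reaction energy in electronic energy between the separate, relaxed molecules of the two sides at B3LYP-D3(BJ)/def2-SVP in the gas phase that comes to -12.2 kcal/mol. The next two entries are a reaction energy in electronic energy between the separate, relaxed molecules of the two sides at B3LYP/6-31G(d)//B3LYP-D3(BJ)/def2-SVP in the gas phase that comes to -15.3 kcal/mol and a reaction energy in electronic energy between the separate, relaxed molecules of the two sides at B3LYP-D3(BJ)/def2-TZVP//B3LYP-D3(BJ)/def2-SVP in the gas phase that comes to -18.2 kcal/mol.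

B: And the remaining two names?

A: Here stands a reaction energy in electronic energy between the separate, relaxed molecules of the two sides at M06-2X/6-311+G(d,p)//B3LYP-D3(BJ)/def2-SVP in the gas phase that comes to -12.3 kcal/mol, and then a reaction energy in electronic energy between the separate, relaxed molecules of the two sides at ωB97X-D/6-311+G(d,p)//B3LYP-D3(BJ)/def2-SVP in the gas phase that comes to -12.0 kcal/mol.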